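On seeing the two structures, the forecaster thought of a dipole and an alkyne. I set the drawing down before anything else: `Fc1ccc([C:9]#[N+:5][CH2-:7])cc1.COCC[C:8]#[CH:2]>>COCC[C:8]1=[CH:2][CH2:7][N:5]=[C:9]1c1ccc(F)cc1`. As drawn, from left to right, this step is a 1,3-dipolar cycloaddition of a nitrile ylide to an alkyne. Partner A is `[CH2-:7][N+:5]#[C:9]c1ccc(F)cc1`, which bears N5, C7 and C9, and partner B is `[CH:2]#[C:8]CCOC`, which bears C2 and C8.

I read it atom by atom. In partner A, C7 is a methylene end with a formal minus charge. N5 has the formal plus charge and a triple bond to C9. C9 bears the fluorophenyl ring, with the fluorine para on that ring. In partner B, C2 is the terminal alkyne carbon and still has its hydrogen. C8 is the internal alkyne carbon and carries the methoxyethyl chain. Two bonds form, C9-C8 and C7-C2. The drawn product has a five-membered ring. It has a double bond between C8 and C2, and the triple bond between N5 and C9 has become a double bond too. That is all the drawing gives me.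

Now I follow the forecaster. The forecaster reasoned that partner A would be an electron-rich dipole, so donation into partner B should lead. It reasoned that C7 would be the most nucleophilic site (probably a mistake, since in such a nitrile ylide that is usually the nitrile carbon, C9) and that the terminal C2 would accept density best. The forecaster expected C7-C2 to be the shorter forming bond at the transition state and C9-C8 the longer one. It judged that the aryl ring on C9 and the chain on C8 would add to that difference. The transition state should come early, with both forming bonds still distant from their final lengths. The barrier above the complex should be low, given so reactive a dipole.

I turn to the calculation and commit to one question at a time. Saddle point comes first. The calculation locates it with a single imaginary frequency of 379i cm-1. Along the path the bonds change in one stage. I look at the motion in that mode. There, C9-C8 makes up 34% of the stretching of the two forming bonds in the imaginary mode, and C7-C2 makes up 66% of the stretching of the two forming bonds in the imaginary mode.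

Next I take the geometry, one bond at a time. The optimised structure has C9-C8 measuring 2.46 Å at the transition state. The forecast of 2.75 Å for C9-C8 was 0.29 Å too long. Now the bond at the methylene end. The same structure has C7-C2 measuring 2.46 Å. The forecast of 2.25 Å for C7-C2 was 0.21 Å too short. I want the targets beside these values. The ring in the product has C9-C8 measuring 1.50 Å at the product end of the path and C7-C2 measuring 1.50 Å.

I need a second gauge. Charges are IAO charges and bond orders are Wiberg bond orders in the IAO basis, at B3LYP-D3(BJ)/def2-SVP. With that settled, I read C9-C8 with a bond order of 0.19 at the transition state and C7-C2 with a bond order of 0.22. The bonds of the partners themselves stand at C8-C2 with a bond order of 2.64 and C7-N5 with a bond order of 1.45. Now I place the progress of each forming bond. C9-C8 has covered 18% of the way to its product bond order, and C7-C2 has covered 21% of the way to its product bond order. The two forming bonds have made 20% of their change in bond order on average. The blind forecast that the transition state would be early holds: the transition state is early.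

Energies remain, and I take them last. The setting, unless another is named: electronic energy, ωB97M-V/def2-TZVP//B3LYP-D3(BJ)/def2-SVP, the gas phase, with a barrier measured from the complex of the two partners. I begin with what it costs to bend each partner into its saddle-point shape. The electronic distortion energy of partner A at B3LYP-D3(BJ)/def2-SVP in the gas phase, 12.6 kcal/mol, is larger than that of partner B, 7.8 kcal/mol. Against that stands an electronic interaction energy of -14.2 kcal/mol between the two distorted partners at the transition state at B3LYP-D3(BJ)/def2-SVP in the gas phase. The 12.6 kcal/mol of electronic energy to distort partner A, the 7.8 kcal/mol of electronic energy to distort partner B and the electronic interaction energy of -14.2 kcal/mol between them add up to the barrier of 6.2 kcal/mol in electronic energy above the separated molecules at B3LYP-D3(BJ)/def2-SVP in the gas phase.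

I note the far end of the path as well. The calculation arrives there at a reaction energy of -87.5 kcal/mol between the minima at the two ends of the path, in electronic energy at ωB97M-V/def2-TZVP//B3LYP-D3(BJ)/def2-SVP in the gas phase. One height is left, and I write it down plainly. The climb comes out as a 14.9 kcal/mol barrier above the complex of the two partners, in electronic energy at ωB97M-V/def2-TZVP//B3LYP-D3(BJ)/def2-SVP in the gas phase. The blind forecast of 10.0 kcal/mol for the barrier in electronic energy above the complex of the two partners at ωB97M-V/def2-TZVP//B3LYP-D3(BJ)/def2-SVP in the gas phase was 4.9 kcal/mol too low.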